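A: Start with the drawn reactant, `CNOC(O)CO`, or with labels `C[NH:8][O:5][CH:1](O)[CH2:3]O`. N8 carries a methyl group and H8 and is bonded to O5. O5 is bonded to C1, which bears a hydroxyl group and is joined to C3. C3 is a methylene carbon with its own hydroxyl group.

B: And the products?

A: They are `C/[N:8]=[O+:5]\[CH-:1]O` and methanol, `[CH3:3]O`. C1-C3 breaks, N8-H8 breaks, and C3-H8 forms. The reacting atoms H8, N8, O5, C1 and C3 make a ring of five atoms at the transition state. As drawn, the product that keeps the nitrogen has a double bond between N8 and O5, a positive formal charge on O5 and a negative one on C1.

B: What would somebody say who had only these drawings?

A: The forecaster reasoned that a ring of five would be more cramped than such transfers like. It reasoned that H8 would have to arrive on C3 with its electron pair, and that the bonding pair of C1 and C3 would stay with C1. It expected a charge-separated product of high energy and therefore a very high barrier.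

B: And the sequence?

A: The forecaster argued that C3 would have to become an acceptor before it could take up H8. It expected the carbon-carbon bond to stretch ahead of the hydrogen transfer, within one continuous motion.

B: Position and shape of the path?

A: The forecaster thought that so costly a step should have a transition state close to the products. It expected no hidden intermediate and no second event on the far side.

B: Then walk the path. Conventions, please.

A: On the energies, what follows is electronic energy at B3LYP-D3(BJ)/def2-SVP in the gas phase wherever nothing else is named, with each barrier counted from the minimum at the reactant end of the path. On the bonding measures, the bond orders are of Wiberg's kind, in the IAO basis and the charges are IAO charges.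

B: Where do the three bonds stand at a point near the reactant end?

A: Look at the separation of C1 and C3 and at where H8 sits: at 26% of the stretch of the path in which the bonds change the electronic energy at B3LYP-D3(BJ)/def2-SVP in the gas phase is 50.3 kcal/mol above the minimum at the reactant end of the path, with C3-H8 at 1.90 Å (bond order 0.06), C1-C3 at 2.15 Å (0.69), N8-H8 at 1.03 Å (0.84).

B: Next I want the top. How high is it?

A: The calculation gives a barrier in electronic energy above the minimum at the reactant end of the path at B3LYP-D3(BJ)/def2-SVP in the gas phase that comes to 74.1 kcal/mol. With the second functional on the same geometry it gives a barrier in electronic energy above the minimum at the reactant end of the path at ωB97M-V/def2-TZVP//B3LYP-D3(BJ)/def2-SVP in the gas phase that comes to 79.8 kcal/mol.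

B: On the height, then.

A: The blind forecast of 58.0 kcal/mol for the barrier in electronic energy above the minimum at the reactant end of the path at B3LYP-D3(BJ)/def2-SVP in the gas phase came out 16.1 kcal/mol too low.

B: Where on the stretch does the top lie?

A: The transition state lies at 58% of the stretch of the path in which the bonds change. On the position: the blind forecast that the transition state would be late holds: judged by how far the bond changes have come, the transition state is late.

B: Now a point beyond the top. Whose hydrogen is H8 there?

A: Look again at the two bonds to H8 and at the carbon-carbon distance: at 74% of the stretch of the path in which the bonds change the electronic energy at B3LYP-D3(BJ)/def2-SVP in the gas phase is 67.6 kcal/mol above the minimum at the reactant end of the path, with C3-H8 at 1.13 Å (bond order 0.79), C1-C3 at 2.50 Å (0.08), N8-H8 at 1.67 Å (0.15).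

B: How do the two bonds to H8 relate?

A: Along the path C3-H8 and N8-H8 change together.

B: And the carbon-carbon bond against the bond from nitrogen to hydrogen?

A: On the sequence: the blind forecast that C1-C3 would change before N8-H8 along the path has the numbers leaning its way: they put C1-C3 ahead, though not by enough on every measure for a firm call.

B: What about the shape of the path?

A: On the shape: the forecast that the path would run in one stage holds: the path runs in one stage.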